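The structures as drawn, `COC(=O)C[N+:8](=[CH2:4])[O-:5].CC[C:1](C)=[CH2:6]>>CC[C@:1]1(C)[O:5][N:8](CC(=O)OC)[CH2:4][CH2:6]1`, put two hydrogens on C4 of the dipole, a methylene bearing a methyl ester on the neighbouring N8, and a terminal oxygen at O5. On the other partner, C6 is a methylene end, while C1 carries a methyl and an ethyl group. As drawn, from left to right, this step is a 1,3-dipolar cycloaddition of a nitrone to an alkene. Two bonds form, C4-C6 and O5-C1, and the product has a ring of five atoms: C1, O5, N8, C4 and C6. C4-N8 and C6-C1 each drop to a single bond. The transition state discussed here is the exo one, with five reacting atoms in its ring.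

The forecaster reasoned that the ester group should act on the dipole by induction alone. The forecaster judged that an alkene with alkyl groups alone should show no strong bias toward either electron demand. It expected a barrier like that of an unactivated cycloaddition. The forecaster expected the two groups on C1 to add to that barrier. The forecaster reasoned that two new sigma bonds in place of two pi bonds should make the step strongly downhill. It reasoned that the weak nitrogen-oxygen single bond and the new quaternary centre should offset part of that.

One saddle point can be quoted as several barriers, and the discussion now takes them in turn. One convention applies from here on: unless something else is named, barriers are counted from the separated molecules and given in electronic energy, in the gas phase, at ωB97M-V/def2-TZVP//B3LYP-D3(BJ)/def2-SVP. The calculation gives a barrier of 11.8 kcal/mol in electronic energy above the separated molecules at ωB97M-V/def2-TZVP//B3LYP-D3(BJ)/def2-SVP in the gas phase. The blind forecast of 14.0 kcal/mol for the barrier in electronic energy above the separated molecules at ωB97M-V/def2-TZVP//B3LYP-D3(BJ)/def2-SVP in the gas phase was 2.2 kcal/mol too high.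

Vibrational terms come next, and the first of them yields a barrier of 13.2 kcal/mol in electronic energy with zero-point energy above the separated molecules at ωB97M-V/def2-TZVP//B3LYP-D3(BJ)/def2-SVP in the gas phase. Next in the sequence comes a barrier of 12.6 kcal/mol in enthalpy above the separated molecules at ωB97M-V/def2-TZVP//B3LYP-D3(BJ)/def2-SVP in the gas phase.

The free energy of activation is the difference in Gibbs energy between the saddle point and its starting molecules, the quantity that enters a rate expression. For this step the calculation arrives at a barrier of 26.4 kcal/mol in free energy (harmonic, 1 atm) above the separated molecules at ωB97M-V/def2-TZVP//B3LYP-D3(BJ)/def2-SVP in the gas phase. A different treatment of the vibrations leads to a barrier of 26.9 kcal/mol in free energy (low modes after Grimme, 1 atm) above the separated molecules at ωB97M-V/def2-TZVP//B3LYP-D3(BJ)/def2-SVP in the gas phase. The choice of standard state is the remaining variable, and it gives a barrier of 24.5 kcal/mol in free energy (harmonic, 1 M) above the separated molecules at ωB97M-V/def2-TZVP//B3LYP-D3(BJ)/def2-SVP in the gas phase and a barrier of 25.0 kcal/mol in free energy (low modes after Grimme, 1 M) above the separated molecules at ωB97M-V/def2-TZVP//B3LYP-D3(BJ)/def2-SVP in the gas phase.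

Turning to the level of theory, the barrier in electronic energy above the separated molecules in the gas phase, always with the saddle point and the minima on both sides as optimised at B3LYP-D3(BJ)/def2-SVP, comes to 5.1 kcal/mol at B3LYP-D3(BJ)/def2-SVP, 14.2 kcal/mol at B3LYP/6-31G(d), 13.3 kcal/mol at ωB97X-D/def2-TZVP and 11.8 kcal/mol at ωB97M-V/def2-TZVP. Going from B3LYP-D3(BJ)/def2-SVP to B3LYP/6-31G(d)//B3LYP-D3(BJ)/def2-SVP, in electronic energy in the gas phase, raises the barrier, counted from the separated molecules, by 9.1 kcal/mol. In the same way, going from B3LYP-D3(BJ)/def2-SVP to ωB97X-D/def2-TZVP//B3LYP-D3(BJ)/def2-SVP, in electronic energy in the gas phase, raises the barrier, counted from the separated molecules, by 8.2 kcal/mol.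

The step ends in the product ring. The path shows a reaction energy that comes to -28.0 kcal/mol in electronic energy between the minima at the two ends of the path at B3LYP-D3(BJ)/def2-SVP in the gas phase. It also shows a reaction energy that comes to -32.8 kcal/mol in electronic energy between the minima at the two ends of the path at ωB97M-V/def2-TZVP//B3LYP-D3(BJ)/def2-SVP in the gas phase. The separated sides reach a reaction energy that comes to -39.4 kcal/mol in electronic energy between the separate, relaxed molecules of the two sides at ωB97M-V/def2-TZVP//B3LYP-D3(BJ)/def2-SVP in the gas phase. The blind forecast of -33.0 kcal/mol for the reaction energy in electronic energy between the separate, relaxed molecules of the two sides at ωB97M-V/def2-TZVP//B3LYP-D3(BJ)/def2-SVP in the gas phase was 6.4 kcal/mol too high.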